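Take the 4-bromophenyl member, `C/[C:7](=[CH:1]/[C:9](=[O:6])C(F)(F)F)[O:2][C:4](=O)c1ccc(Br)cc1`, and read it with me from the drawing. C4 is a carbonyl carbon that carries an aryl ring and is bound to O2. O2 sits on C7, which also carries a methyl group and is doubly bonded to C1. C1 is joined to C9, which bears the trifluoromethyl group and the ketone oxygen O6.

What has to happen? O6-C4 forms and O2-C4 breaks. C9-C1 rises to a double bond, C7-O2 rises to a double bond, O6-C9 drops to a single bond and C1-C7 drops to a single bond.

Now, what is changed? The partner is `C/[C:7](=[CH:1]/[C:9](=[O:6])C(F)(F)F)[O:2][C:4](=O)c1ccccc1F`, the 2-fluorophenyl member. The ring stands directly on C4, an atom that gains one bond and loses another. The varied substituent sits on that ring, further off: bromine para to C4 in one member, fluorine ortho to C4 in the other.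

What would you expect from that? The forecaster reasoned that whatever made C4 more electrophilic would lower the barrier. It thought the para bromine would have a small net effect on C4. It expected the ortho fluorine to withdraw electron density and leave C4 more electron-poor. It thought the same fluorine would twist the ring out of the plane of the ester carbonyl and take some conjugation from the reactant. The forecaster concluded that both effects would point the same way. It judged that the 2-fluorophenyl member would have the lower barrier, by a gap that it named in advance.

The level is ωB97M-V/def2-TZVP//B3LYP-D3(BJ)/def2-SVP in the gas phase and the energies are given in electronic energy, unless something else is named; a barrier is counted from the reactant at its lowest located minimum. The blind forecast that the 2-fluorophenyl member would have the lower barrier holds: the barrier in electronic energy above the reactant at its lowest located minimum at ωB97M-V/def2-TZVP//B3LYP-D3(BJ)/def2-SVP in the gas phase for the 4-bromophenyl member, 18.0 kcal/mol, is higher than that for the 2-fluorophenyl member, 16.2 kcal/mol. As for the size of that gap, the blind forecast of 1.2 kcal/mol for the gap by which the 2-fluorophenyl member would lie below the other, both barriers taken in electronic energy above the reactant at its lowest located minimum at ωB97M-V/def2-TZVP//B3LYP-D3(BJ)/def2-SVP in the gas phase, came out 0.6 kcal/mol too small, which counts as a hit.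

How far apart do the two members stand? The barrier in electronic energy above the reactant at its lowest located minimum at ωB97M-V/def2-TZVP//B3LYP-D3(BJ)/def2-SVP in the gas phase of the 4-bromophenyl member lies 1.8 kcal/mol above that of the 2-fluorophenyl member.

Now look at the two transition states. The bond orders are of Wiberg's kind, in the IAO basis, at B3LYP-D3(BJ)/def2-SVP. C4 carries the changed group. Take the two bonds on it, O6-C4 and O2-C4, and ask how far each has come. The two members are about the same in the mean share of their change in bond order that the two forming and breaking bonds have made, the share of its change in bond order that O6-C4 has made, the share of its change in bond order that O2-C4 has made and the synchronicity, all at the transition state.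

Where on the path do these saddle points stand? The transition state is central in both members.

And where does the step end? The reaction energy in electronic energy between the separate, relaxed molecules of the two sides at ωB97M-V/def2-TZVP//B3LYP-D3(BJ)/def2-SVP in the gas phase for the 2-fluorophenyl member, 0.3 kcal/mol, and that for the 4-bromophenyl member, 0.0 kcal/mol, are about the same.

How far does the effect hang on the level? The barrier in electronic energy above the reactant at its lowest located minimum at B3LYP-D3(BJ)/def2-SVP in the gas phase for the 2-fluorophenyl member, 13.8 kcal/mol, is lower than that for the 4-bromophenyl member, 16.0 kcal/mol.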